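Here is the step on the board: `C[C@:4]12C[C@H](C(N)=O)[C@H:2]([N:3]=[N:6]1)[N:7]=[N:9]2>>C[C:4]1=[N:6][N:3]=[CH:2][C@@H](C(N)=O)C1.[N:7]#[N:9]`. C4 carries the methyl group and sits next to a methylene carbon. C2 carries a hydrogen, and its one carbon neighbour bears the amide group. Each of these two carbons holds two nitrogens: N6 and N9 on C4, N3 and N7 on C2. Reading across the arrow, C4-N9 breaks and N7-C2 breaks. C4-N6 rises to a double bond, C2-N3 rises to a double bond, and N3-N6 drops to a single bond. N9-N7 rises to a triple bond, and that pair leaves as dinitrogen.

As drawn, from left to right, this step is a retro-Diels-Alder loss of dinitrogen from the bicyclic adduct of an azine and an alkene.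

The forecaster reasoned that the barrier would be kept down by an early transition state and by two weak carbon-nitrogen sigma bonds. It argued that the forming triple bond should help at that same moment. The forecaster reasoned that the step would be strongly exothermic, since dinitrogen would leave as a very stable molecule and the product ring would acquire two conjugated carbon-nitrogen double bonds.

Before any energy, our bookkeeping: barriers are counted from the reactant at its lowest located minimum; unless something else is named they are given in electronic energy, in the gas phase, at ωB97M-V/def2-TZVP//B3LYP-D3(BJ)/def2-SVP. How high is the saddle point? The calculation finds a barrier of 12.4 kcal/mol in electronic energy above the reactant at its lowest located minimum at ωB97M-V/def2-TZVP//B3LYP-D3(BJ)/def2-SVP in the gas phase. The blind forecast of 22.0 kcal/mol for the barrier in electronic energy above the reactant at its lowest located minimum at ωB97M-V/def2-TZVP//B3LYP-D3(BJ)/def2-SVP in the gas phase came out 9.6 kcal/mol too high.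

Now we walk through the kinds of energy. With zero-point energy in the count we arrive at a barrier of 10.5 kcal/mol in electronic energy with zero-point energy above the reactant at its lowest located minimum at ωB97M-V/def2-TZVP//B3LYP-D3(BJ)/def2-SVP in the gas phase. Enthalpy brings us to a barrier of 10.8 kcal/mol in enthalpy above the reactant at its lowest located minimum at ωB97M-V/def2-TZVP//B3LYP-D3(BJ)/def2-SVP in the gas phase. The free energy of activation is the difference in Gibbs free energy between the saddle point and the reactant, the quantity that enters the rate of the step. Next comes a barrier of 10.1 kcal/mol in free energy (harmonic, 1 atm) above the reactant at its lowest located minimum at ωB97M-V/def2-TZVP//B3LYP-D3(BJ)/def2-SVP in the gas phase. Changing the standard state, we reach a barrier of 10.1 kcal/mol in free energy (harmonic, 1 M) above the reactant at its lowest located minimum at ωB97M-V/def2-TZVP//B3LYP-D3(BJ)/def2-SVP in the gas phase. Treating the low modes differently, we write a barrier of 10.2 kcal/mol in free energy (low modes after Grimme, 1 atm) above the reactant at its lowest located minimum at ωB97M-V/def2-TZVP//B3LYP-D3(BJ)/def2-SVP in the gas phase. With both of these choices made at once, we arrive at a barrier of 10.2 kcal/mol in free energy (low modes after Grimme, 1 M) above the reactant at its lowest located minimum at ωB97M-V/def2-TZVP//B3LYP-D3(BJ)/def2-SVP in the gas phase.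

Now the starting point of the count. The path itself has a minimum at its reactant end, a starting point of its own. From it the climb comes out as a barrier of 12.4 kcal/mol in electronic energy above the minimum at the reactant end of the path at ωB97M-V/def2-TZVP//B3LYP-D3(BJ)/def2-SVP in the gas phase.

Where does the step lead? We note a reaction energy in electronic energy between the minima at the two ends of the path at B3LYP-D3(BJ)/def2-SVP in the gas phase that comes to -35.8 kcal/mol. We also note a reaction energy in electronic energy between the minima at the two ends of the path at ωB97M-V/def2-TZVP//B3LYP-D3(BJ)/def2-SVP in the gas phase that comes to -38.4 kcal/mol. The calculation adds a reaction energy in electronic energy between the separate, relaxed molecules of the two sides at ωB97M-V/def2-TZVP//B3LYP-D3(BJ)/def2-SVP in the gas phase that comes to -37.7 kcal/mol. The blind forecast of -45.0 kcal/mol for the reaction energy in electronic energy between the separate, relaxed molecules of the two sides at ωB97M-V/def2-TZVP//B3LYP-D3(BJ)/def2-SVP in the gas phase came out 7.3 kcal/mol too low.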